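I start with what is drawn. Here is the first molecule: `C[N+:5](=[CH2:4])[N-:8]C(=O)C(F)(F)F`. C4 is a bare methylene end, double-bonded to N5. N5 carries a methyl group and is drawn with a plus sign. N8 is bonded to N5, is drawn with a minus sign, and carries the trifluoroacetyl group. That gives me three atoms in a row, with C4 and N8 at the ends.

Now the second molecule: `C[C:9]#[C:3]CC#N`. It is an alkyne. C9 bears a methyl group. C3 bears a cyanomethyl group. A methylene stands between C3 and the cyano group.

Each end of the first molecule must find an alkyne carbon. I see two ways to pair them. Path 1 is this one: `C[N+:5](=[CH2:4])[N-:8]C(=O)C(F)(F)F.C[C:9]#[C:3]CC#N>>C[N:5]1[CH2:4][C:9](C)=[C:3](CC#N)[N:8]1C(=O)C(F)(F)F`. C4-C9 forms and N8-C3 forms. That puts the cyanomethyl group on the ring carbon bonded to N8. The product is `CC1=C(CC#N)N(C(=O)C(F)(F)F)N(C)C1`. Path 2 swaps the pairing: `C[N+:5](=[CH2:4])[N-:8]C(=O)C(F)(F)F.C[C:9]#[C:3]CC#N>>C[N:5]1[CH2:4][C:3](CC#N)=[C:9](C)[N:8]1C(=O)C(F)(F)F`. C4-C3 forms and N8-C9 forms. Here the methyl group stands on the ring carbon bonded to N8, and the cyanomethyl group stands on the ring carbon bonded to C4. The product is `C[C:9]1=[C:3](CC#N)[CH2:4][N:5](C)[N:8]1C(=O)C(F)(F)F`. Both products hold a five-membered ring. C4-N5 drops to a single bond on both paths. The two alkyne carbons keep a double bond between them.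

Now the forecast from the structures alone. The forecaster reasoned that the cyanomethyl group would rather sit beside the unsubstituted C4 than beside N8 and its trifluoroacetyl group. It thought that the acyl group would also make N8 less nucleophilic. The forecaster argued that the electronic pull would run the other way, toward path 1. It reasoned that this pull would stay small with a methylene insulating the cyano group. The forecaster expected that path 2 would have the lower barrier.

The setting, unless another is named: electronic energy, ωB97M-V/def2-TZVP//B3LYP-D3(BJ)/def2-SVP, the gas phase, with a barrier measured from the separated molecules. Now the barriers. The blind forecast that path 2 would have the lower barrier does not hold: the barrier in electronic energy above the separated molecules at ωB97M-V/def2-TZVP//B3LYP-D3(BJ)/def2-SVP in the gas phase on path 1, 14.8 kcal/mol, and that on path 2, 14.8 kcal/mol, are about the same. Side by side, the barrier in electronic energy above the separated molecules at ωB97M-V/def2-TZVP//B3LYP-D3(BJ)/def2-SVP in the gas phase of path 2 and that of path 1 lie 0.0 kcal/mol apart, which counts as about the same. Path 2 and path 1 lie too close to name a winner.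

I turn to the transition states. The bond orders are of Wiberg's kind, in the IAO basis and the charges are IAO charges, at B3LYP-D3(BJ)/def2-SVP. The transition state is early in both paths. The two paths are about the same in the mean share of their change in bond order that the two forming bonds have made, the charge on C4, the charge on N8 and the synchronicity, all at the transition state.

I look next at the alkyne carbons. On path 1, C9 meets C4 and C3 meets N8. The calculation has a charge of -0.08 e on C9 at the transition state of path 1 and a charge of 0.00 e on C3. On path 2 the pairing is swapped: C3 meets C4 and C9 meets N8. Path 2 shows a charge of -0.13 e on C3 at the transition state of path 2 and a charge of 0.04 e on C9.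

Now I go to the far end of each path, the two products. The reaction energy in electronic energy between the separate, relaxed molecules of the two sides at ωB97M-V/def2-TZVP//B3LYP-D3(BJ)/def2-SVP in the gas phase on path 1, -59.8 kcal/mol, and that on path 2, -60.3 kcal/mol, are about the same.

One last look at the barriers. The barrier in electronic energy above the separated molecules at B3LYP-D3(BJ)/def2-SVP in the gas phase on path 1, 8.9 kcal/mol, and that on path 2, 9.0 kcal/mol, are about the same.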